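What the forecaster could see was the pair of drawn structures, the list of bonds that change and the shape of the saddle point; what it could not see was any energy, length or bond order from the calculation. The reactant is `C[N:5]([CH2:9][CH:2]=[CH2:8])[C:7](C(N)=O)=[CH2:1]` and the product is `C/[N:5]=[C:7](\C(N)=O)[CH2:1][CH2:8][CH:2]=[CH2:9]`. Read off the drawings, the allyl group sits on N5 through C9, and the methylene end C1 is joined to C7, the carbon that also carries the amide group. In the step C1-C8 forms and N5-C9 breaks. In the drawings C7-N5 rises to a double bond and C9-C2 rises to a double bond. Likewise C1-C7 drops to a single bond, and C2-C8 drops to a single bond. The reacting atoms C1, C7, N5, C9, C2 and C8 form a ring of six atoms at the transition state, and its shape is given as a boat.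

The forecaster reasoned that this is a sigmatropic shift without a charged intermediate. It reasoned that the nitrogen lone pair would push electron density toward C1, and, probably mistakenly, that the amide group would take it up as the imine appears; the amide on C7 is cross-conjugated and cannot accept that density by resonance. The product was expected to lie below the reactant, which should bring the barrier under that of an all-carbon analogue. Against this, the forecaster judged the boat to be the poorer arrangement of the six atoms, with the two allylic fragments eclipsed, and it expected a barrier above that of a chair. Freezing the allyl chain was expected to add an entropic cost. For the geometry, the forecaster thought that the bond from nitrogen to carbon would stretch readily while the two terminal carbons would still stand apart. The breaking bond was therefore expected to be the shorter of the two partial bonds at the saddle point. With breaking and forming each expected to be part of the way along, the forecaster concluded that the transition state would be central.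

Geometry comes first in the computed results, and here the path runs in one stage. The forming bond ends at a C1-C8 distance of 1.54 Å at the product end of the path. In the optimised saddle point the two terminal carbons stand at a C1-C8 distance of 2.15 Å at the transition state. For this contact, the forecast of 2.30 Å for C1-C8 came out 0.15 Å too long, which counts as a hit. The breaking bond starts from an N5-C9 distance of 1.45 Å at the reactant end of the path, and the saddle point has an N5-C9 distance of 1.97 Å at the transition state. The forecast of 1.95 Å for N5-C9 came out 0.02 Å too short, which counts as a hit.

The position of the saddle point along the change is a matter of bond orders, and for these a convention is needed: the charges are IAO charges and the bond orders are of Wiberg's kind, in the IAO basis, at B3LYP-D3(BJ)/def2-SVP. By that count, C1-C8 has covered 44% of the way to its product bond order at the transition state, and N5-C9 has covered 53% of the way to its product bond order. The four bonds of the ring that only change their order can be read beside them: the calculation finds C7-N5 with a bond order of 1.46 and C9-C2 with a bond order of 1.41, then C1-C7 with a bond order of 1.38 and C2-C8 with a bond order of 1.44. Over the pair of sigma bonds, on average the two forming and breaking bonds stand at 49% of their change in bond order. On where that places the saddle point, the blind forecast that the transition state would be central holds: the saddle point is central.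

The energies remain, and their convention is stated once: energies are given in free energy (harmonic, 1 M) at ωB97M-V/def2-TZVP//B3LYP-D3(BJ)/def2-SVP in the gas phase, unless something else is named, and a barrier is counted from the reactant at its lowest located minimum. The overall change comes to a reaction energy of -8.4 kcal/mol in free energy (harmonic, 1 M) between the separate, relaxed molecules of the two sides at ωB97M-V/def2-TZVP//B3LYP-D3(BJ)/def2-SVP in the gas phase. As to the medium, going from the gas phase to the SMD (solvation model based on density) continuum model of acetonitrile at B3LYP-D3(BJ)/def2-SVP, in electronic energy, moves the barrier, counted from the reactant at its lowest located minimum, by 0.8 kcal/mol, which counts as about the same. The choice of functional can also be followed: on the geometries optimised at B3LYP-D3(BJ)/def2-SVP, the saddle point's and those of the minima on both sides, the barrier in free energy (harmonic, 1 M) above the reactant at its lowest located minimum in the gas phase comes to 37.4 kcal/mol at B3LYP-D3(BJ)/def2-SVP, 39.6 kcal/mol at PBE0-D3(BJ)/def2-SVP, 41.5 kcal/mol at ωB97X-D/6-311+G(d,p), 43.7 kcal/mol at ωB97X-D/def2-SVP and 41.7 kcal/mol at ωB97M-V/def2-TZVP. Set against the last of these values, the blind forecast of 32.0 kcal/mol for the barrier in free energy (harmonic, 1 M) above the reactant at its lowest located minimum at ωB97M-V/def2-TZVP//B3LYP-D3(BJ)/def2-SVP in the gas phase came out 9.7 kcal/mol too low.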